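`Br[c:2]1[cH:8][cH:7]o[cH:6]1.C1CC1[CH:5]=[O:3]`

Start with the bonds. C6-C5 forms and C7-O3 forms; these are the two new bonds, and both are single. Nothing is cut apart outright. C5-O3 drops to a single bond, C6-C2 drops to a single bond, and C8-C7 drops to a single bond, while C2-C8 rises to a double bond.

One partner is `Br[c:2]1[cH:8][cH:7]o[cH:6]1`, a furan with a bromine on C2. Its ring has four carbons and one oxygen. That oxygen carries no label and sits between C6 and C7, the two ring carbons bonded to it. C6 is bonded to C2, the bromine-bearing carbon, and has one hydrogen. C7 is bonded to C8, and each of these two also has one hydrogen. C8 closes the chain back to C2.

The other partner is `C1CC1[CH:5]=[O:3]`, cyclopropanecarbaldehyde. C5 is the aldehyde carbon: it is double-bonded to O3 and carries one hydrogen and the cyclopropyl group. The three-membered ring stays intact from start to end.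

On the endo path, the reacting atoms form a ring of six atoms at the transition state.

The product is `Br[C:2]1=[CH:8][C@@H:7]2O[C@H:6]1[C@H:5](C1CC1)[O:3]2`, a bridged bicycle. C6 and C7 are its bridgeheads, and three bridges join them: the old furan oxygen, the pair C2 and C8, and the pair C5 and O3. The bromine stays on C2, which is now an alkene carbon, and C8 keeps its hydrogen. The cyclopropyl group stays on C5, right next to the bridgehead C6. O3 ends up bonded to C5 and C7, so C7 carries two oxygens, O3 and the old ring oxygen. The drawing fixes the configuration at C5, C6 and C7.

For this reaction's class there is a card, counted over 33 reactions that we computed ourselves; as drawn, each is a hetero-Diels-Alder reaction of a diene with a heterodienophile, and each has a path that joins its two ends; all of them are computed here along the path that takes the endo approach, and pair a furan with an aliphatic aldehyde. Energies are electronic energies at ωB97M-V/def2-TZVP//B3LYP-D3(BJ)/def2-SVP in the gas phase; a barrier counts from the separated molecules. From 14.3 kcal/mol to 28.6 kcal/mol run the middle eight tenths of the card's barriers; the median of all is 26.1 kcal/mol. Tried on its own members, each left out in turn, the median of the others misses the calculated barrier by 4.6 kcal/mol on the mean; 42% of these estimates lie within two kcal/mol. The card's estimate for this reaction, made without it, comes to 26.1 kcal/mol. Computed for this reaction itself, the barrier is 26.5 kcal/mol. Among the card's barriers this one lies inside the span that holds eight of ten. At 0.4 kcal/mol too low, the estimate's miss is smaller than the card's mean error of 4.6 kcal/mol. At the saddle point, for C6-C5 the card's middle eight tenths run from 1.83 Å to 1.95 Å, the card's estimate is 1.87 Å, the calculated length 1.88 Å; for C7-O3 the card's middle eight tenths run from 1.90 Å to 2.07 Å, the card's estimate is 1.97 Å, the calculated length 1.98 Å. As judged by how far its bonds have changed, the saddle point is central.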